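Start with what sits where in `C[CH:4](C)[C:6]1([S@:1](C)=[O:9])CCCC1>>C[C:4](C)=[C:6]1CCCC1.C[S:1][OH:9]`. C6 is a carbon of the five-membered ring, and it carries two groups: the sulfur S1, with its methyl group and its oxygen O9, and the isopropyl carbon C4. C4 bears two methyl groups and the hydrogen H4, so H4 stands on the carbon right next to the one that holds the sulfur.

The step drawn here, read from left to right, is a sulfoxide syn elimination.

As drawn, H4-C4 breaks, H4-O9 forms and C6-S1 breaks, while C4-C6 rises to a double bond and S1-O9 drops to a single bond. The sulfur leaves with its methyl group, O9 and H4.

The forecaster reasoned that these changes would run in one concerted step. It reasoned that the reactant would carry stored energy around C6, and that breaking C6-S1 should release it. It expected the barrier to sit below that of a plain unbranched compound. The forecaster thought the free rotation of the isopropyl group should make it cheap to bring H4 and O9 into line. On the energy balance, the forecaster reasoned that an oxygen-hydrogen bond and a pi bond would have to pay for two lost bonds. It expected the sulfur product to be unstable and the new pi bond to be weaker than the bonds lost. The step should then cost energy on balance, though the substituted alkene should pull that cost down.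

Now for the numbers: the level is ωB97M-V/def2-TZVP//B3LYP-D3(BJ)/def2-SVP in the gas phase, the energies are given in electronic energy and a barrier is counted from the reactant at its lowest located minimum, unless something else is named. The climb to the saddle point comes out as a 35.8 kcal/mol barrier in electronic energy above the reactant at its lowest located minimum at ωB97M-V/def2-TZVP//B3LYP-D3(BJ)/def2-SVP in the gas phase. The blind forecast of 26.0 kcal/mol for the barrier in electronic energy above the reactant at its lowest located minimum at ωB97M-V/def2-TZVP//B3LYP-D3(BJ)/def2-SVP in the gas phase was 9.8 kcal/mol too low.

That figure is the bare electronic one. Next comes a 31.3 kcal/mol barrier in electronic energy with zero-point energy above the reactant at its lowest located minimum at ωB97M-V/def2-TZVP//B3LYP-D3(BJ)/def2-SVP in the gas phase.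

The enthalpy of activation is the heat content of the saddle point minus that of the reactant, with vibrations and thermal motion counted in.

On that scale the step stands at a 31.6 kcal/mol barrier in enthalpy above the reactant at its lowest located minimum at ωB97M-V/def2-TZVP//B3LYP-D3(BJ)/def2-SVP in the gas phase. Free energy comes in as a 30.2 kcal/mol barrier in free energy (harmonic, 1 atm) above the reactant at its lowest located minimum at ωB97M-V/def2-TZVP//B3LYP-D3(BJ)/def2-SVP in the gas phase. The other standard state gives a 30.2 kcal/mol barrier in free energy (harmonic, 1 M) above the reactant at its lowest located minimum at ωB97M-V/def2-TZVP//B3LYP-D3(BJ)/def2-SVP in the gas phase. A different handling of the low modes gives a 30.6 kcal/mol barrier in free energy (low modes after Grimme, 1 atm) above the reactant at its lowest located minimum at ωB97M-V/def2-TZVP//B3LYP-D3(BJ)/def2-SVP in the gas phase, and its partner for the other standard state is a 30.6 kcal/mol barrier in free energy (low modes after Grimme, 1 M) above the reactant at its lowest located minimum at ωB97M-V/def2-TZVP//B3LYP-D3(BJ)/def2-SVP in the gas phase.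

The same structures can also be priced by other methods: with the saddle point and the minima on both sides kept as optimised at B3LYP-D3(BJ)/def2-SVP, the barrier in electronic energy above the reactant at its lowest located minimum in the gas phase comes to 22.8 kcal/mol at B3LYP-D3(BJ)/def2-SVP, 34.8 kcal/mol at M06-2X/def2-TZVP, 31.4 kcal/mol at PBE0-D3(BJ)/def2-TZVP, 28.7 kcal/mol at ωB97X-D/def2-SVP and 35.8 kcal/mol at ωB97M-V/def2-TZVP. Set against the level of the geometries, going from B3LYP-D3(BJ)/def2-SVP to M06-2X/def2-TZVP//B3LYP-D3(BJ)/def2-SVP, in electronic energy in the gas phase, raises the barrier, counted from the reactant at its lowest located minimum, by 12.0 kcal/mol. Likewise, going from B3LYP-D3(BJ)/def2-SVP to PBE0-D3(BJ)/def2-TZVP//B3LYP-D3(BJ)/def2-SVP, in electronic energy in the gas phase, raises the barrier, counted from the reactant at its lowest located minimum, by 8.6 kcal/mol. In the same way, going from B3LYP-D3(BJ)/def2-SVP to ωB97X-D/def2-SVP//B3LYP-D3(BJ)/def2-SVP, in electronic energy in the gas phase, raises the barrier, counted from the reactant at its lowest located minimum, by 5.9 kcal/mol.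

Last come the continuum solvent models: the barrier, counted from the reactant at its lowest located minimum, rises by 1.6 kcal/mol on the way from the gas phase into a conductor-like polarizable continuum model of acetonitrile, at B3LYP-D3(BJ)/def2-SVP, in electronic energy, and the barrier, counted from the reactant at its lowest located minimum, moves by 0.9 kcal/mol on the way from the gas phase into the SMD (solvation model based on density) continuum model of acetonitrile, at B3LYP-D3(BJ)/def2-SVP, in electronic energy: the two values count as about the same. For the other solvent, the barrier, counted from the reactant at its lowest located minimum, moves by 0.9 kcal/mol on the way from the gas phase into a conductor-like polarizable continuum model of toluene, at B3LYP-D3(BJ)/def2-SVP, in electronic energy: the two values count as about the same, and the barrier, counted from the reactant at its lowest located minimum, moves by 0.1 kcal/mol on the way from the gas phase into the SMD (solvation model based on density) continuum model of toluene, at B3LYP-D3(BJ)/def2-SVP, in electronic energy: the two values count as about the same.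

The path ends with a reaction energy that comes to 2.7 kcal/mol in electronic energy between the minima at the two ends of the path at ωB97M-V/def2-TZVP//B3LYP-D3(BJ)/def2-SVP in the gas phase. The same path shows a reaction energy that comes to -6.7 kcal/mol in electronic energy between the minima at the two ends of the path at B3LYP-D3(BJ)/def2-SVP in the gas phase. The step also shows a reaction energy that comes to 15.7 kcal/mol in electronic energy between the separate, relaxed molecules of the two sides at ωB97M-V/def2-TZVP//B3LYP-D3(BJ)/def2-SVP in the gas phase. The blind forecast of 4.0 kcal/mol for the reaction energy in electronic energy between the separate, relaxed molecules of the two sides at ωB97M-V/def2-TZVP//B3LYP-D3(BJ)/def2-SVP in the gas phase was 11.7 kcal/mol too low.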